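`C[C:7]1(C)[O:5][CH:3]=[C:4]1c1ccc(Cl)cc1>>C[C:7](C)=[C:4](c1ccc(Cl)cc1)[CH:3]=[O:5]`

`C[C:7]1(C)[O:5][CH:3]=[C:4]1C(=O)C(F)(F)F>>C[C:7](C)=[C:4](C(=O)C(F)(F)F)[CH:3]=[O:5]`

Each of the two reactions drawn here, read from left to right, is a four-electron ring opening of a 2H-oxete.

The two reactants differ at one position: C4 carries a 4-chlorophenyl group in the 4-chlorophenyl member and a trifluoroacetyl group in the trifluoroacetyl member. Each reactant is a four-membered ring of three carbon atoms and one oxygen atom. Around this ring the atoms run O5, C3, C4, C7. C7 bears two methyl groups, C3 bears one hydrogen, and a double bond joins C3 and C4.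

In both reactions O5-C7 breaks, and no bond forms between unbonded atoms. O5-C3 rises to a double bond, C4-C7 rises to a double bond, and C3-C4 drops to a single bond.

The varied group stands on C4, an atom next to the breaking bond: C4 is bonded to C7. The aryl group is attached through a ring carbon and has its chlorine at the para position. The trifluoroacetyl group is attached through its carbonyl carbon, which also bears a trifluoromethyl group.

Each product is an open-chain aldehyde. C3 is the aldehyde carbon, bonded to O5 and C4, and C4 keeps the varied group and is double-bonded to C7, which keeps both methyl groups.

A gap is called only where it is larger than 1.0 kcal/mol; the kind of energy and the medium stay the same throughout: electronic energy, in the gas phase; no structure is optimised anew for either level: the geometries are those of B3LYP-D3(BJ)/def2-SVP; both members' barriers are counted from the reactant at its lowest located minimum.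

At B3LYP-D3(BJ)/def2-SVP the calculation gives 24.5 kcal/mol for the 4-chlorophenyl member and 18.9 kcal/mol for the trifluoroacetyl member: the trifluoroacetyl member has the lower barrier, by 5.6 kcal/mol.

The 4-chlorophenyl member's barrier stands at 28.2 kcal/mol and the trifluoroacetyl member's at 22.4 kcal/mol at ωB97M-V/def2-TZVP: the trifluoroacetyl member has the lower barrier, by 5.8 kcal/mol.

The barriers move by +3.7 kcal/mol for the 4-chlorophenyl member and by +3.5 kcal/mol for the trifluoroacetyl member between B3LYP-D3(BJ)/def2-SVP and ωB97M-V/def2-TZVP; taken as the trifluoroacetyl member's barrier less the 4-chlorophenyl member's, the gap is -5.6 kcal/mol at B3LYP-D3(BJ)/def2-SVP and -5.8 kcal/mol at ωB97M-V/def2-TZVP, a move of 0.2 kcal/mol.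

Taking the counted pairs of the class together, 367 pairs of 263 reactions, 3.5 kcal/mol is the median size of a barrier's move and 0.3 kcal/mol that of a gap's; eight of ten gaps move by 1.5 kcal/mol or less; the order that is called at B3LYP-D3(BJ)/def2-SVP, in 295 pairs, stands at ωB97M-V/def2-TZVP in 278, is turned round in none and is too close to call in 17; this pair is one of those counted.

Should a further pair of this class come up, the gap at ωB97M-V/def2-TZVP is usually found within 1.5 kcal/mol of the gap at B3LYP-D3(BJ)/def2-SVP; a single barrier is another matter: its median move, 3.5 kcal/mol, is at least twice the gap's, 0.3 kcal/mol; the 1.5 kcal/mol comes from the spread of the gaps' moves and says nothing of the error of either level.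

This pair's own move of the gap, 0.2 kcal/mol, lies within the 1.5 kcal/mol that covers eight cases of ten; the trifluoroacetyl member has the lower barrier at B3LYP-D3(BJ)/def2-SVP and at ωB97M-V/def2-TZVP alike: the order holds.

How often such an estimate holds was counted on some computed cases of the class; for further cases it may hold less often.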